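Bonds to make and break, reading `N#CC[C:9](CC#N)=[CH:5][CH2:8][N:2]=[N+:7]=[N-:4]>>N#CC[C:9](CC#N)([CH:5]=[CH2:8])[N:4]=[N+:7]=[N-:2]`: N4-C9 forms and N2-C8 breaks. As drawn, from left to right, this step is a [3,3]-sigmatropic shift of an allylic azide (Winstein rearrangement). In the reactant, C8 is a methylene carbon that carries the azide through N2, and it is joined to C5, a carbon with one hydrogen. C5 is double-bonded to C9, which has no hydrogen and bears two cyanomethyl groups. The azide runs N2, N7, N4: N7 in the middle has the formal positive charge, and N4, the free end, has the formal negative charge. The reacting atoms make a chain from C9 through C5, C8, N2 and N7 to N4, and the new bond joins the two ends of that chain. In the product, C8-C5 rises to a double bond and C5-C9 drops to a single bond. C8 is now the methylene end of a vinyl group. C9 is a quaternary carbon bearing that vinyl group, the two cyanomethyl groups and the azide through N4, and N2 is the free end of the azide, with the formal negative charge. Electronic energies in the gas phase, barriers from the reactant at its lowest located minimum; both levels on geometries from B3LYP-D3(BJ)/def2-SVP. The barrier of this step: 25.0 kcal/mol at B3LYP-D3(BJ)/def2-SVP; 23.3 kcal/mol at B3LYP-D3(BJ)/def2-TZVP; the move, -1.7 kcal/mol. Among the 71 steps of its class computed alike the median move is -2.2 kcal/mol; between -2.6 kcal/mol and -1.6 kcal/mol lie eight of ten: this step lies inside that span. The barrier at B3LYP-D3(BJ)/def2-SVP with the class's median added came within 0.6 kcal/mol of the barrier at B3LYP-D3(BJ)/def2-TZVP in eight of ten or more of these steps: allow for as much on a next step of the class. If nothing is added, this step's barrier at B3LYP-D3(BJ)/def2-SVP is 1.7 kcal/mol off the one at B3LYP-D3(BJ)/def2-TZVP; the class's median added gives a sum of 22.8 kcal/mol, 0.5 kcal/mol away: within the allowance. The 71 steps counted include this step.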